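Note to self, start from the drawing: `FC(F)(F)[C:2](=[CH2:3])/[CH:4]=[CH:6]/CCC/[CH:8]=[CH:9]/Cl>>FC(F)(F)[C:2]1=[CH:4][C@H:6]2CCC[C@H:8]2[C@H:9](Cl)[CH2:3]1`. The trifluoromethyl group sits on C2, right next to the methylene end C3. C4 and C6 each carry a hydrogen, and a chain of three methylene groups ties C6 to C8. Chlorine sits on C9, which is double-bonded to C8.

Now the two sides against each other. Two bonds form, C3-C9 and C6-C8. C2-C4 rises to a double bond. C3-C2, C4-C6 and C9-C8 each drop to a single bond. The product as drawn has a six-membered ring and a five-membered ring sharing C6-C8, with chlorine still on C9 and the trifluoromethyl group still on C2. As drawn, from left to right, this step is an intramolecular Diels-Alder reaction.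

The saddle point, with its cis ring fusion, and the minima on both sides were optimised at B3LYP-D3(BJ)/def2-SVP. Every other level in these notes is a single point on those geometries. What do I want to keep from this step? How high is the barrier at the geometry's own level, and how far does the number differ at the other two levels? And what is the reaction energy at each of them?

Energies are given in electronic energy at B3LYP-D3(BJ)/def2-SVP in the gas phase and a barrier is counted from the reactant at its lowest located minimum, unless something else is named.

Shifts come first. I start with the level that shares its basis set with the geometry's level, and there in electronic energy in the gas phase, the change from B3LYP-D3(BJ)/def2-SVP to ωB97X-D/def2-SVP//B3LYP-D3(BJ)/def2-SVP raises the barrier, counted from the reactant at its lowest located minimum, by 4.2 kcal/mol. Next, changing the basis set as well, in electronic energy in the gas phase, the change from B3LYP-D3(BJ)/def2-SVP to ωB97M-V/def2-TZVP//B3LYP-D3(BJ)/def2-SVP raises the barrier, counted from the reactant at its lowest located minimum, by 4.8 kcal/mol.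

Now the barriers themselves, in the same order, beginning at the geometry's own level. The step has a 22.5 kcal/mol barrier above the reactant at its lowest located minimum, in electronic energy at B3LYP-D3(BJ)/def2-SVP in the gas phase. Next comes a 26.7 kcal/mol barrier above the reactant at its lowest located minimum, in electronic energy at ωB97X-D/def2-SVP//B3LYP-D3(BJ)/def2-SVP in the gas phase. Then comes a 27.3 kcal/mol barrier above the reactant at its lowest located minimum, in electronic energy at ωB97M-V/def2-TZVP//B3LYP-D3(BJ)/def2-SVP in the gas phase.

The two ends of the step still need writing down, again in that order. From the open chain to the two rings, the calculation gives a reaction energy of -39.5 kcal/mol between the reactant and the product, each at its lowest located minimum, in electronic energy at B3LYP-D3(BJ)/def2-SVP in the gas phase. Next in my notes goes a reaction energy of -47.4 kcal/mol between the reactant and the product, each at its lowest located minimum, in electronic energy at ωB97X-D/def2-SVP//B3LYP-D3(BJ)/def2-SVP in the gas phase. The list closes with a reaction energy of -43.3 kcal/mol between the reactant and the product, each at its lowest located minimum, in electronic energy at ωB97M-V/def2-TZVP//B3LYP-D3(BJ)/def2-SVP in the gas phase.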